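`COC(=O)[C:8](C#N)=[N+:2]=[N-:6].O=S(=O)(c1ccc(Cl)cc1)[C:5]#[N:3]`

Five atoms make up the ring in which the bonds change: C8, N2, N6, N3 and C5. Here is the reaction as drawn: `COC(=O)[C:8](C#N)=[N+:2]=[N-:6].O=S(=O)(c1ccc(Cl)cc1)[C:5]#[N:3]>>COC(=O)[C@@:8]1(C#N)[N:2]=[N:6][N:3]=[C:5]1S(=O)(=O)c1ccc(Cl)cc1`. As drawn, from left to right, this step is a 1,3-dipolar cycloaddition of a diazo compound to a cyano group.

On the left, C8 is the diazo carbon, and it carries the ester group and a cyano group. N2 is the middle nitrogen of the diazo unit, with the plus charge as drawn, and N6 is the end nitrogen, with the minus charge. In the partner, C5 is the carbon of the cyano group and N3 its nitrogen; C5 is tied to the sulfur of a sulfonyl group, and that sulfur holds a chlorophenyl ring. Two bonds form, C8-C5 and N6-N3. Read the drawing around the ring on the right and the rest of the bookkeeping comes out. C8-N2 is drawn double on the left and single on the right. C5-N3 is drawn triple on the left and double on the right. N2 and N6 stand joined by a double bond on the right, N6 and N3 by a single bond. C8 ends up as a ring carbon that still holds its ester group and its cyano group, and C5 keeps its sulfonyl group.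

What I want from the calculation is the height of the climb and the place of its top. The level is B3LYP-D3(BJ)/def2-SVP in the gas phase, the energies are given in electronic energy and a barrier is counted from the complex of the two partners, unless something else is named. By bond order is meant the Wiberg bond order in the IAO basis.

Take the gap between C8 and C5 and the gap between N6 and N3 on the computed path: at 2% of the stretch of the path in which the bonds change, the electronic energy at B3LYP-D3(BJ)/def2-SVP in the gas phase is 13.0 kcal/mol above the complex of the two partners, with C8-C5 at 2.51 Å (bond order 0.07), N6-N3 at 2.58 Å (0.04).

Where does the transition state lie? 44% of the stretch of the path in which the bonds change lies before the transition state. How high is it? The calculation gives a barrier of 25.3 kcal/mol above the complex of the two partners, in electronic energy at B3LYP-D3(BJ)/def2-SVP in the gas phase. Beside it stands a barrier of 29.6 kcal/mol above the complex of the two partners, in electronic energy at ωB97M-V/def2-TZVP//B3LYP-D3(BJ)/def2-SVP in the gas phase.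

How far have the two new bonds come at that point? At the transition state the two forming bonds stand, on average, at 39% of their change in bond order; under 40% counts as early and over 60% as late, so it is early; the per cent of the stretch measures something else, the place on the way. The path has a single stage.

Look again at C8-C5 and N6-N3: at 99% of the stretch of the path in which the bonds change, the electronic energy at B3LYP-D3(BJ)/def2-SVP in the gas phase is 10.8 kcal/mol above the complex of the two partners, with C8-C5 at 1.53 Å (bond order 0.92), N6-N3 at 1.58 Å (0.89).

From the point at 99% of that stretch the energy has 2.7 kcal/mol yet to fall to the minimum at the product end of the path. The step has a reaction energy that comes to 8.1 kcal/mol between the minima at the two ends of the path, in electronic energy at B3LYP-D3(BJ)/def2-SVP in the gas phase.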